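`O=[C:2]=[CH:8]Br.CC(C)(C)[CH:7]=[O:5]`

On seeing the two structures, the forecaster thought of a ketene and an aldehyde joining into a four-membered lactone ring. The forecaster reasoned that the aldehyde oxygen would be the best nucleophile present and that the central ketene carbon C2 would be the best electrophile. It reasoned that the oxygen lone pair should attack C2 and that C2-O5 should run well ahead of C8-C7. The forecaster expected the bromine on C8 to make C2 a keener target and to dull C8 as a nucleophile, which would keep C8-C7 long. The forecaster expected the tert-butyl group to make C7 a poorer electrophile, so that C8-C7 should be slower still. The forecaster pictured C2-O5 as short and C8-C7 as long and weak at the transition state. For the barrier, the forecaster reasoned that the oxygen attack would have no Lewis acid to assist it and that the closing ring would cost energy. It concluded that the transition state should be central overall, with one bond advanced and the other only starting. The forecaster guessed a figure for the barrier and one for each of the two new bonds.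

Now the structures as drawn. Partner A is `O=[C:2]=[CH:8]Br`, which bears C2 and C8, and partner B is `CC(C)(C)[CH:7]=[O:5]`, which bears O5 and C7. C2 carries the ketene oxygen and a double bond to C8, and C8 holds the bromine and one hydrogen. C7 is the aldehyde carbon, with one hydrogen, the tert-butyl group and a double bond to O5. Two bonds form, C8-C7 and C2-O5. The product is a four-membered lactone. In that ring C8 keeps its bromine, C7 keeps its tert-butyl group, and C2 keeps its carbonyl oxygen.

Start with C2-O5. The optimised structures give a C2-O5 distance of 1.37 Å at the product end of the path. Going back along the path, the calculation has a C2-O5 distance of 1.52 Å at the transition state. The forecast of 1.85 Å for C2-O5 was 0.33 Å too long. The other new bond is C8-C7. For this bond the computed structures have a C8-C7 distance of 1.55 Å at the product end of the path and a C8-C7 distance of 2.46 Å at the transition state. The forecast of 2.35 Å for C8-C7 was 0.11 Å too short, which counts as a hit.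

Now to the electrons in those bonds. By bond order is meant the Wiberg bond order in the IAO basis, by charge the IAO charge, at B3LYP-D3(BJ)/def2-SVP. With that settled, how far has each bond come? The computed structure carries a C2-O5 bond order of 0.71 at the transition state and a C8-C7 bond order of 0.35. The two bonds drawn double in the reactants, C8-C2 and C7-O5, each drop to a single bond in the product. On the way there the calculation has a C8-C2 bond order of 1.27 at the transition state and a C7-O5 bond order of 1.33. C2-O5 has covered 68% of the way to its product bond order, and C8-C7 has covered 36% of the way to its product bond order. On average the two forming bonds stand at 52% of their change in bond order. The blind forecast that the transition state would be central holds: this is a central transition state. The path has a single stage, and along the path C8-C7 lags behind C2-O5.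

Next, a chemist asks which molecule hands charge to which. Partner B has given up 0.19 e of charge at the transition state, and partner A has taken up 0.19 e of charge at the transition state. Atom by atom, O5 carries -0.38 e on O5 at the reactant end of the path and -0.29 e on O5 at the transition state. The carbon end of the same partner carries 0.27 e on C7 at the reactant end of the path and 0.23 e on C7 at the transition state. On the ketene, C8 carries -0.44 e on C8 at the reactant end of the path and -0.41 e on C8 at the transition state. Its neighbour C2 carries 0.44 e on C2 at the reactant end of the path and 0.45 e on C2 at the transition state.

That leaves the energies. Energies are given in electronic energy at ωB97M-V/def2-TZVP//B3LYP-D3(BJ)/def2-SVP in the gas phase, unless something else is named, and a barrier is counted from the separated molecules. A quick look at the frontier orbitals comes next. Partner A has the HOMO of partner A at -6.5 eV at B3LYP-D3(BJ)/def2-SVP and the LUMO of partner A at -2.3 eV at B3LYP-D3(BJ)/def2-SVP. Partner B has the HOMO of partner B at -6.9 eV at B3LYP-D3(BJ)/def2-SVP and the LUMO of partner B at -0.7 eV at B3LYP-D3(BJ)/def2-SVP. The gap from the HOMO of partner A to the LUMO of partner B at B3LYP-D3(BJ)/def2-SVP, 5.8 eV, is larger than the gap from the HOMO of partner B to the LUMO of partner A at B3LYP-D3(BJ)/def2-SVP, 4.6 eV.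

Then comes the price each molecule pays for being bent into its shape at the top of the climb. The electronic distortion energy of partner B at B3LYP-D3(BJ)/def2-SVP in the gas phase, 8.5 kcal/mol, is smaller than that of partner A, 37.7 kcal/mol. Against that bill stands an electronic interaction energy of -25.7 kcal/mol between the two distorted partners at the transition state at B3LYP-D3(BJ)/def2-SVP in the gas phase. Over the full step the calculation has a -34.3 kcal/mol reaction energy in electronic energy between the separate, relaxed molecules of the two sides at ωB97M-V/def2-TZVP//B3LYP-D3(BJ)/def2-SVP in the gas phase.

Two computed figures stand for the climb itself. One is a barrier in electronic energy above the separated molecules at B3LYP-D3(BJ)/def2-SVP in the gas phase that comes to 20.6 kcal/mol. The other is a barrier in electronic energy above the separated molecules at ωB97M-V/def2-TZVP//B3LYP-D3(BJ)/def2-SVP in the gas phase that comes to 25.4 kcal/mol. The blind forecast of 30.0 kcal/mol for the barrier in electronic energy above the separated molecules at ωB97M-V/def2-TZVP//B3LYP-D3(BJ)/def2-SVP in the gas phase was 4.6 kcal/mol too high.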